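Start with the two partners as drawn. The diene is `F[C:1]([CH:5]=[CH2:8])=[CH2:4]`: fluorine sits on C1, C1 is double-bonded to the terminal methylene C4, and C5 links C1 to the other terminal methylene, C8. The aldehyde is `Fc1cccc(C[CH:3]=[O:6])c1`: C3 carries the oxygen O6 and a methylene group that leads to a fluorinated benzene ring.

The fork lies in which end of the diene meets which end of the carbonyl. The meta paths run as `F[C:1]([CH:5]=[CH2:8])=[CH2:4].Fc1cccc(C[CH:3]=[O:6])c1>>Fc1cccc(C[C@@H:3]2[CH2:4][C:1](F)=[CH:5][CH2:8][O:6]2)c1`: C4-C3 forms and C8-O6 forms, giving `FC1=CCO[C@H](Cc2cccc(F)c2)C1`. The para paths run as `F[C:1]([CH:5]=[CH2:8])=[CH2:4].Fc1cccc(C[CH:3]=[O:6])c1>>Fc1cccc(C[C@@H:3]2[CH2:8][CH:5]=[C:1](F)[CH2:4][O:6]2)c1`: C8-C3 forms and C4-O6 forms, giving `F[C:1]1=[CH:5][CH2:8][C@@H:3](Cc2cccc(F)c2)[O:6][CH2:4]1`. On all of them C3-O6, C1-C4 and C5-C8 drop to single bonds and C1-C5 rises to a double bond. Each pairing of ends goes by two names, endo and exo, with the same bonds made. That gives four paths, and in each the reacting atoms form a ring of six atoms at the transition state.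

The forecaster reasoned that fluorine on C1 would push lone-pair density into C4 and make C4 the more nucleophilic end. It reasoned that C3 would be the electrophilic end of the carbonyl and that O6 would be its nucleophilic end. The forecaster expected that C4 meeting C3 and C8 meeting O6 would be the natural match. It thought that the opposite pairing would cost noticeably more. The forecaster thought that the aryl ring could gain attractive contact with the diene in the endo orientation. It expected that endo would edge out exo within each pairing and that the pairing of ends would matter more. The forecaster expected that the barriers would rise in the order endo meta, exo meta, endo para, exo para.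

What follows is electronic energy at ωB97M-V/def2-TZVP on geometries from B3LYP-D3(BJ)/def2-SVP in the gas phase, with each barrier counted from the separated molecules, wherever nothing else is named. The blind forecast that the barriers would rise in the order the endo meta path, the exo meta path, the endo para path and the exo para path holds as far as the calculation tells them apart: in rising order of the barrier in electronic energy above the separated molecules at ωB97M-V/def2-TZVP//B3LYP-D3(BJ)/def2-SVP in the gas phase: the endo meta path, 22.4 kcal/mol, and the exo meta path, 23.2 kcal/mol, about the same; the endo para path, 27.5 kcal/mol, and the exo para path, 28.2 kcal/mol, about the same.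

Taking the two meta paths as a pair, the endo meta path and the exo meta path lie too close to name a winner, and the barrier in electronic energy above the separated molecules at ωB97M-V/def2-TZVP//B3LYP-D3(BJ)/def2-SVP in the gas phase of the endo meta path and that of the exo meta path lie 0.8 kcal/mol apart, which counts as about the same. On the two endo paths, the barrier in electronic energy above the separated molecules at ωB97M-V/def2-TZVP//B3LYP-D3(BJ)/def2-SVP in the gas phase of the endo para path lies 5.1 kcal/mol above that of the endo meta path. Over the whole series the calculation has a range of 5.8 kcal/mol between the lowest and the highest value of the barrier in electronic energy above the separated molecules at ωB97M-V/def2-TZVP//B3LYP-D3(BJ)/def2-SVP in the gas phase in the series.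

Turning to the transition states, charges are IAO charges and bond orders are Wiberg bond orders in the IAO basis, at B3LYP-D3(BJ)/def2-SVP. The transition state is central in all four paths. On the exo meta path, C4-C3 stands at 50% of its change in bond order at the transition state of the exo meta path, and C8-O6 stands at 34% of its change in bond order. At the transition state of the exo meta path, C8-O6 is less advanced than C4-C3. On the endo meta path, C4-C3 stands at 48% of its change in bond order at the transition state of the endo meta path, and C8-O6 stands at 36% of its change in bond order. The para paths form their bonds between other atoms. On the endo para path, C8-C3 stands at 50% of its change in bond order at the transition state of the endo para path, and C4-O6 stands at 35% of its change in bond order. On the exo para path, C8-C3 stands at 49% of its change in bond order at the transition state of the exo para path, and C4-O6 stands at 37% of its change in bond order.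

The two diene ends can be read side by side as well. The endo meta transition state has a charge of -0.34 e on C4 at the transition state of the endo meta path, beside a charge of -0.12 e on C8. The endo para transition state has a charge of -0.28 e on C8 at the transition state of the endo para path, beside a charge of -0.17 e on C4.

For the finished rings, in rising order of the reaction energy in electronic energy between the separate, relaxed molecules of the two sides at ωB97M-V/def2-TZVP//B3LYP-D3(BJ)/def2-SVP in the gas phase: the endo meta path, -28.6 kcal/mol, and the exo meta path, -28.6 kcal/mol, about the same; the endo para path, -27.4 kcal/mol, and the exo para path, -27.0 kcal/mol, about the same.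

Does the reaction energy go along with the barrier here?

Among the four paths, in every pair that differs in both, the lower barrier in electronic energy above the separated molecules at ωB97M-V/def2-TZVP//B3LYP-D3(BJ)/def2-SVP in the gas phase goes with the lower reaction energy between the separate, relaxed molecules of the two sides.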